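`c1cncc([C:3]2=[CH:5][C@@H:8]3O[C@H:2]2[CH:1]=[CH:4]3)c1`

On the left of the arrow a pyridine ring hangs on C3, and each of the other reacting carbons carries one hydrogen and no further group: `c1cncc([C:3]2=[CH:5][C@@H:8]3O[C@H:2]2[CH:1]=[CH:4]3)c1>>o1[cH:2][cH:1][cH:4][cH:8]1.c1cncc([C:3]#[CH:5])c1`. The step drawn here, read from left to right, is a retro-Diels-Alder loss of an alkyne from a 7-oxanorbornadiene to a furan.

The reactant `[CH:4]1=[CH:1][C@@H:2]2O[C@H:8]1[CH:5]=[C:3]2c1cccnc1` is a bicycle of seven ring atoms: a six-membered carbon ring made of C2, C3, C5, C8, C4 and C1, bridged across C2 and C8 by one oxygen. C2 and C8 are the two bridgehead carbons, and each bears that oxygen and one hydrogen. The molecule has two carbon-carbon double bonds. The one between C3 and C5 carries the pyridine ring at C3 and a hydrogen at C5, with C3 bonded to C2 and C5 bonded to C8. The one between C1 and C4 carries a hydrogen on each carbon, with C1 bonded to C2 and C4 bonded to C8. The pyridine ring is joined through the ring carbon meta to its nitrogen, and none of its own bonds change as drawn.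

Two bonds break, C2-C3 and C8-C5, and these are the two single bonds that tie the C3 and C5 unit to the bridgeheads. The oxygen keeps its bonds to C2 and C8. C2-C1 and C4-C8 rise to double bonds and C1-C4 drops to a single bond, which turns the five-membered ring of the oxygen and these four carbons into furan, `c1ccoc1`. C5-C3 becomes a triple bond in `[CH:5]#[C:3]c1cccnc1`, with the pyridine ring on C3 and a hydrogen on C5.

Barriers from the reactant at its lowest located minimum, in electronic energy, in the gas phase, on geometries optimised at B3LYP-D3(BJ)/def2-SVP. At B3LYP/def2-SVP this step's barrier is 34.5 kcal/mol, at B3LYP-D3(BJ)/def2-SVP 35.0 kcal/mol: a move by +0.5 kcal/mol. In its class, 153 steps computed alike, the same change comes to -0.1 kcal/mol in the median and to between -0.5 kcal/mol and +0.7 kcal/mol in eight of ten: this step lies inside that span. A small median move, -0.1 kcal/mol: on a next step of this class computed alike allow for 0.8 kcal/mol around the barrier at B3LYP/def2-SVP with the median added: so near the sum came to the barrier at B3LYP-D3(BJ)/def2-SVP in eight of ten or more of these steps. This step's own sum, 34.4 kcal/mol, misses its barrier at B3LYP-D3(BJ)/def2-SVP by 0.6 kcal/mol: within the allowance.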